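`CC/[CH:2]=[CH:7]/[CH:5]=[CH2:4].O=[N+]([O-])[CH:6]=[CH2:1]`

Two carbon-carbon bonds have to be made in this cycloaddition: C4-C1 forms, and C2-C6 forms. No sigma bond of either partner is broken. The diene `CC/[CH:2]=[CH:7]/[CH:5]=[CH2:4]` carries an ethyl group on C2, and its terminal methylene carbon is C4. The alkene `O=[N+]([O-])[CH:6]=[CH2:1]` carries the nitro group on C6, and its methylene carbon is C1. The drawn connectivity thus joins the two unsubstituted ends to each other and the two substituted carbons to each other. Within the diene, C4-C5 drops to a single bond, C7-C2 drops to a single bond, and C5-C7 rises to a double bond. In the alkene, C1-C6 drops to a single bond. The product `CC[C@H:2]1[CH:7]=[CH:5][CH2:4][CH2:1][C@@H:6]1[N+](=O)[O-]` is a cyclohexene in which the ethyl-bearing carbon and the nitro-bearing carbon are neighbours.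

At the saddle point the reacting atoms form a ring of six atoms, and the approach treated here is the exo one. All stationary points, the saddle point and the minima on both sides, were optimised at B3LYP-D3(BJ)/def2-SVP; each other level enters as a single point on those geometries.

A review that quotes a barrier for this case has to say at which level it is quoted. How high is the barrier at the level of the geometries? By how much does the number differ when other levels are applied to the same structures? Is the reaction energy touched as well? For what follows, the level is B3LYP-D3(BJ)/def2-SVP in the gas phase and the energies are given in electronic energy, unless something else is named; a barrier is counted from the separated molecules.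

The shifts come before the absolute values, starting with the same functional name and the other basis set. For this saddle point, in electronic energy in the gas phase, the change from B3LYP-D3(BJ)/def2-SVP to B3LYP-D3(BJ)/def2-TZVP//B3LYP-D3(BJ)/def2-SVP raises the barrier, counted from the separated molecules, by 4.1 kcal/mol. The remaining three levels share that second basis set. Taking them in turn, in electronic energy in the gas phase, the change from B3LYP-D3(BJ)/def2-SVP to M06-2X/def2-TZVP//B3LYP-D3(BJ)/def2-SVP raises the barrier, counted from the separated molecules, by 6.9 kcal/mol. Likewise, in electronic energy in the gas phase, the change from B3LYP-D3(BJ)/def2-SVP to ωB97M-V/def2-TZVP//B3LYP-D3(BJ)/def2-SVP raises the barrier, counted from the separated molecules, by 8.2 kcal/mol. Finally, in electronic energy in the gas phase, the change from B3LYP-D3(BJ)/def2-SVP to ωB97X-D/def2-TZVP//B3LYP-D3(BJ)/def2-SVP raises the barrier, counted from the separated molecules, by 8.4 kcal/mol.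

The barriers themselves are taken in the same order of levels. In full, on the geometries optimised at B3LYP-D3(BJ)/def2-SVP, the saddle point's and those of the minima on both sides, the barrier in electronic energy above the separated molecules in the gas phase comes to 5.1 kcal/mol at B3LYP-D3(BJ)/def2-SVP, 9.2 kcal/mol at B3LYP-D3(BJ)/def2-TZVP, 12.0 kcal/mol at M06-2X/def2-TZVP, 13.3 kcal/mol at ωB97M-V/def2-TZVP and 13.5 kcal/mol at ωB97X-D/def2-TZVP.

The reaction energies are a separate matter, counted between reactants and product. The optimisation level yields a reaction energy of -49.5 kcal/mol in electronic energy between the separate, relaxed molecules of the two sides at B3LYP-D3(BJ)/def2-SVP in the gas phase. Next stands a reaction energy of -41.4 kcal/mol in electronic energy between the separate, relaxed molecules of the two sides at B3LYP-D3(BJ)/def2-TZVP//B3LYP-D3(BJ)/def2-SVP in the gas phase. The third entry is a reaction energy of -48.6 kcal/mol in electronic energy between the separate, relaxed molecules of the two sides at M06-2X/def2-TZVP//B3LYP-D3(BJ)/def2-SVP in the gas phase. The fourth is a reaction energy of -50.5 kcal/mol in electronic energy between the separate, relaxed molecules of the two sides at ωB97M-V/def2-TZVP//B3LYP-D3(BJ)/def2-SVP in the gas phase. The series closes with a reaction energy of -49.8 kcal/mol in electronic energy between the separate, relaxed molecules of the two sides at ωB97X-D/def2-TZVP//B3LYP-D3(BJ)/def2-SVP in the gas phase.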